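Notes to self on this step, drawn with its atom labels: `C[C:2]1=[N+:5]([O-:3])CCC1.C[C:7]#[C:9]CC#N>>C[C@@:2]12CCC[N:5]1[O:3][C:9](CC#N)=[C:7]2C`.

On seeing these structures the forecaster thought of a dipole across C2, N5 and O3 that would add across the triple bond.

The step drawn here, read from left to right, is a 1,3-dipolar cycloaddition of a nitrone to an alkyne.

Partner A is `C[C:2]1=[N+:5]([O-:3])CCC1`, which bears C2, O3 and N5, and partner B is `C[C:7]#[C:9]CC#N`, which bears C7 and C9.

Reading the drawing comes next. Partner A is a five-membered ring holding C2 and N5, with a methyl group on C2. N5 carries the formal plus charge. O3 sits on N5 outside the ring and carries the formal minus charge. C2-N5 is drawn double on the left. In partner B, C7 carries a methyl group, C9 carries a cyanomethyl group, and the two are joined by a triple bond. On the right, C2-C7 and O3-C9 are new bonds, and they close a second five-membered ring, fused to the old ring along C2-N5. C2-N5 drops to a single bond there, and C7-C9 is drawn double. C2 ends up bonded to its methyl carbon, a ring carbon, N5 and C7.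

The forecaster reasoned that a bond at C2 would create a quaternary carbon, and that this contact should be the longer of the two forming bonds. It argued that the methyl on C7 would be a mild donor and that the cyanomethyl on C9 would be a mild inductive acceptor. The forecaster thought C9 would be the slightly more electrophilic end of the alkyne (probably a mistake, as these groups should make C7 that end), and that C9 would pair with O3 as the more nucleophilic end of the dipole. The O3-C9 contact was expected to be the shorter, more advanced one. The forecaster reasoned that the barrier would be raised by an alkyne lacking a strong activating group and by the substitution at C2. It thought the ring of the nitrone would help by locking a reactive geometry. It pictured both forming contacts as still long, with the dipole and the alkyne largely intact. It concluded that the transition state would be central.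

Now the calculation. The path runs in one stage. At the transition state the reacting atoms form a ring of five.

Start with the new carbon-carbon bond. The calculation has C2-C7 at 1.52 Å at the product end of the path and C2-C7 at 2.23 Å at the transition state. The forecast of 2.30 Å for C2-C7 proved 0.07 Å too long, which counts as a hit.

The carbon-oxygen bond is next: the optimised structure has O3-C9 at 1.36 Å at the product end of the path and O3-C9 at 2.05 Å at the transition state. The forecast of 2.10 Å for O3-C9 proved 0.05 Å too long, which counts as a hit.

A note on terms before going on: the charges are IAO charges and the bond orders are of Wiberg's kind, in the IAO basis, at B3LYP-D3(BJ)/def2-SVP. Across the two forming bonds, the bond order of C2-C7 at the transition state, 0.32, and that of O3-C9, 0.33, are about the same. Over the whole path, C2-C7 has made 33% of its change in bond order at the transition state, and O3-C9 has made 31% of its change in bond order. On average the two forming bonds stand at 32% of their change in bond order, and the calculation adds a synchronicity of 0.98 at the transition state. In the old framework the transition state carries a bond order of 1.33 for C2-N5 at the transition state, a bond order of 2.41 for C7-C9 and a bond order of 1.21 for N5-O3. On where the saddle point sits, the blind forecast that the transition state would be central does not hold: the transition state is early.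

Then the frontier orbitals of the two partners. Partner A has the HOMO of partner A at -5.5 eV at B3LYP-D3(BJ)/def2-SVP and the LUMO of partner A at -0.2 eV at B3LYP-D3(BJ)/def2-SVP. Partner B has the HOMO of partner B at -7.5 eV at B3LYP-D3(BJ)/def2-SVP and the LUMO of partner B at 0.3 eV at B3LYP-D3(BJ)/def2-SVP. The gap from the HOMO of partner A to the LUMO of partner B at B3LYP-D3(BJ)/def2-SVP, 5.8 eV, is smaller than the gap from the HOMO of partner B to the LUMO of partner A at B3LYP-D3(BJ)/def2-SVP, 7.3 eV. As for charge, partner A has given up 0.07 e of charge at the transition state, and partner B has taken up 0.07 e of charge at the transition state.

Energies next. The level is ωB97M-V/def2-TZVP//B3LYP-D3(BJ)/def2-SVP in the gas phase, the energies are given in electronic energy and a barrier is counted from the separated molecules, unless something else is named. For the step from end to end, the calculation reports a reaction energy of -48.0 kcal/mol at ωB97M-V/def2-TZVP//B3LYP-D3(BJ)/def2-SVP in the gas phase, in electronic energy, between the separate, relaxed molecules of the two sides. Reaching the transition state costs distortion on both sides, and the electronic distortion energy of partner A at B3LYP-D3(BJ)/def2-SVP in the gas phase, 15.8 kcal/mol, is larger than that of partner B, 13.2 kcal/mol. The 15.8 kcal/mol of electronic energy to distort partner A, the 13.2 kcal/mol of electronic energy to distort partner B and the electronic interaction energy of -20.5 kcal/mol between them add up to the barrier of 8.5 kcal/mol in electronic energy above the separated molecules at B3LYP-D3(BJ)/def2-SVP in the gas phase.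

Last comes a barrier of 12.9 kcal/mol at ωB97M-V/def2-TZVP//B3LYP-D3(BJ)/def2-SVP in the gas phase, in electronic energy, above the separated molecules. The blind forecast of 21.5 kcal/mol for the barrier in electronic energy above the separated molecules at ωB97M-V/def2-TZVP//B3LYP-D3(BJ)/def2-SVP in the gas phase proved 8.6 kcal/mol too high.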